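`C[C:1](C)=[S+:3][O-:9].C[C:6]#[C:2]c1ccccc1`

Both reactions start from `C[C:1](C)=[S+:3][O-:9]`, in which C1 carries two methyl groups and is double-bonded to S3, and S3 bears O9. The alkyne partner carries a methyl group on C6. Its other carbon, C2, carries the group that varies: phenyl in `C[C:6]#[C:2]c1ccccc1`, the phenyl member, and trifluoromethyl in `C[C:6]#[C:2]C(F)(F)F`, the trifluoromethyl member. Two bonds form, C1-C6 and O9-C2, and they close a five-membered ring that contains S3, as in `C[C:6]1=[C:2](c2ccccc2)[O:9][S:3][C:1]1(C)C`. The varied group sits directly on C2, an atom that gains a bond.

From these structures the forecaster reasoned that C1 would be the nucleophilic end of its partner. It reasoned that the barrier should depend mainly on how well the alkyne accepts electron density. The forecaster expected the trifluoromethyl group to pull the alkyne's empty orbital down sharply. It expected that group to stabilise charge building up at C2. The forecaster thought the phenyl group would act more mildly on that orbital. It expected the phenyl ring to bind the complex more strongly, and that should raise a barrier counted from the complex. The forecaster concluded that the trifluoromethyl member would have the lower barrier. It expected a clear gap of no dramatic size, since both groups should assist at C2.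

What follows is electronic energy at ωB97M-V/def2-TZVP on geometries from B3LYP-D3(BJ)/def2-SVP in the gas phase wherever nothing else is named, with each barrier counted from the complex of the two partners. Turning to the two barriers, the blind forecast that the trifluoromethyl member would have the lower barrier holds: the barrier in electronic energy above the complex of the two partners at ωB97M-V/def2-TZVP//B3LYP-D3(BJ)/def2-SVP in the gas phase for the trifluoromethyl member, 27.7 kcal/mol, is lower than that for the phenyl member, 32.9 kcal/mol. Between the two members, the barrier in electronic energy above the complex of the two partners at ωB97M-V/def2-TZVP//B3LYP-D3(BJ)/def2-SVP in the gas phase of the trifluoromethyl member lies 5.2 kcal/mol below that of the phenyl member. On the size of that gap, the blind forecast of 3.0 kcal/mol for the gap by which the trifluoromethyl member would lie below the other, both barriers taken in electronic energy above the complex of the two partners at ωB97M-V/def2-TZVP//B3LYP-D3(BJ)/def2-SVP in the gas phase, came out 2.2 kcal/mol too small.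

The bond to look at next is O9-C2, which ends on the carbon carrying the varied group. In the optimised structures, O9-C2 at the transition state of the phenyl member, 2.31 Å, is longer than that bond at the transition state of the trifluoromethyl member, 2.03 Å. For the other forming bond, C1-C6 at the transition state of the phenyl member, 2.16 Å, is shorter than that bond at the transition state of the trifluoromethyl member, 2.35 Å. How far each bond has come needs bond orders, and bond orders are Wiberg bond orders in the IAO basis, at B3LYP-D3(BJ)/def2-SVP. In the calculation, the mean share of their change in bond order that the two forming bonds have made at the transition state of the phenyl member, 30%, and that at the transition state of the trifluoromethyl member, 31%, are about the same. At the transition state of the phenyl member, O9-C2 is less advanced than C1-C6. On how evenly the two forming bonds change, the synchronicity at the transition state of the phenyl member, 0.72, is smaller than that at the transition state of the trifluoromethyl member, 0.98. As for the position of the saddle point along the path, the transition state is early in both members. At the end of the step, the reaction energy in electronic energy between the minima at the two ends of the path at ωB97M-V/def2-TZVP//B3LYP-D3(BJ)/def2-SVP in the gas phase for the phenyl member, -38.8 kcal/mol, is higher than that for the trifluoromethyl member, -42.8 kcal/mol.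

Does the C1-C6 distance at the transition state go along with the barrier here?

In this pair the lower barrier in electronic energy above the complex of the two partners at ωB97M-V/def2-TZVP//B3LYP-D3(BJ)/def2-SVP in the gas phase goes with the longer C1-C6 distance at the transition state.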